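`O=[N+]([O-])c1cccc(C[C:4]#[CH:3])c1.Cl[B:1](Cl)[Cl:8]`

Which bonds have to be made and broken between C3, C4, B1 and Cl8 in `O=[N+]([O-])c1cccc(C[C:4]#[CH:3])c1.Cl[B:1](Cl)[Cl:8]>>O=[N+]([O-])c1cccc(C/[C:4](=[CH:3]/[Cl:8])[B:1](Cl)Cl)c1`, and what can be said about the barrier of this step?

As drawn, from left to right, this step is a haloboration of an alkyne, boron and the halogen adding to one side over four centres.

Two bonds have to be made, C4-B1 and C3-Cl8, and one has to be broken, B1-Cl8. Let us take the molecules in turn and see where these atoms sit. The organic partner, `[CH:3]#[C:4]Cc1cccc([N+](=O)[O-])c1`, is a six-membered benzene ring with two substituents in a meta relation: a nitro group, with a formal positive charge on its nitrogen and a formal negative charge on one oxygen, and a methylene group. That methylene group links the ring to the alkyne through C4. C4 is joined by a triple bond to C3, the terminal carbon of the alkyne, which carries one hydrogen. The other partner, `Cl[B:1](Cl)[Cl:8]`, is boron trichloride: B1 carries three chlorine atoms, and Cl8 is one of them. In the product, `O=[N+]([O-])c1cccc(C/[C:4](=[CH:3]/[Cl:8])[B:1](Cl)Cl)c1`, Cl8 has passed to C3, which also carries the hydrogen. C4, the internal carbon, carries the methylene group and B1, and B1 carries two chlorine atoms besides C4. C4-C3, a triple bond in the alkyne, is a double bond in the product. Across it, the hydrogen on C3 stands on the same side as the methylene group.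

No structure was relaxed in a solvent model: each such model acts on the gas-phase geometries as they are; the level is B3LYP-D3(BJ)/def2-SVP throughout, and the kind of energy is electronic; barriers are heights above the separated molecules. This step's barrier stands at 12.8 kcal/mol in the gas phase and at 11.1 kcal/mol in a conductor-like polarizable continuum model of toluene: a change of -1.7 kcal/mol. With 87 steps of this class counted, this change of medium moves the barrier by -1.9 kcal/mol in the median; -3.0 kcal/mol to -0.9 kcal/mol covers eight of ten steps; this step belongs to those counted and lies within that span. When a further step of the class is taken up, take 1.9 kcal/mol off its barrier in the gas phase to estimate the one in the conductor-like model of toluene; that estimate has a margin of 1.1 kcal/mol, the span's greatest distance from the median; no error of a continuum model is in that margin, only the spread of the shift; at 1.1 kcal/mol the margin is over half of the median's 1.9 kcal/mol: the rule says which way the barrier shifts rather than how far. Taking this step as the case, 12.8 kcal/mol less 1.9 kcal/mol is 10.9 kcal/mol; computed in the conductor-like model of toluene, the barrier is 11.1 kcal/mol; the gap, 0.2 kcal/mol, lies inside the margin; the barrier in the gas phase, left as it is, lies 1.7 kcal/mol from the value computed in the conductor-like model of toluene.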